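The bonds to look at in `COC(=O)O[C:4]1=[CH:6][C@H:3](C)[S:9](=O)(=O)[CH2:1]1>>COC(=O)O[C:4](/[CH:6]=[CH:3]\C)=[CH2:1].O=[S:9]=O` are C3-S9 and C1-S9: both have to break, and nothing new is drawn to S9. The starting material is a five-membered ring made of four carbons and one sulfur. S9 carries two oxygens and sits between C1, a plain methylene, and C3, a saturated ring carbon. C3 bears a methyl group and one hydrogen, and it is the one stereocentre in the molecule. The ring double bond runs from C4 to C6. C6 bears one hydrogen. C4 bears a methyl carbonate group, joined through oxygen, with a carbonyl carbon and a methoxy end. S9 leaves with its two oxygens as sulfur dioxide, a small neutral molecule. The four carbons stay behind as an open-chain diene: C3-C6 rises to a double bond, C4-C1 rises to a double bond, and C6-C4 drops to a single bond. C1 is now a terminal methylene. C3 is no longer a stereocentre, and the new double bond at C3 is drawn in the (Z) form.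

35 reactions that we have computed ourselves make up a card (the numbers of one class's reactions, counted together) of this reaction's class: each is, as drawn, a cheletropic loss of sulfur dioxide from a 3-sulfolene to a diene; without exception they start from a 3-sulfolene with a methyl group on a saturated ring carbon and a group on a double-bond carbon; of each the card counts the path that forms the new stereogenic double bond in the (Z) form. The card's members are told apart by the group on the double-bond carbon farther from the methyl group; no other drawn feature differs among them. The level is ωB97M-V/def2-TZVP//B3LYP-D3(BJ)/def2-SVP in the gas phase, the energies are electronic, and a barrier counts from the minimum at the reactant end of the path. The card's barriers: median 37.7 kcal/mol; eight in ten from 36.5 kcal/mol to 39.0 kcal/mol. As an estimate for a member left out, the median of the others has a mean absolute error of 0.9 kcal/mol; for 94% of the members it lies within two kcal/mol. This reaction's own estimate, made without it, is 37.7 kcal/mol. The calculation on this reaction itself puts the barrier at 37.4 kcal/mol. This reaction's barrier falls inside the span of eight of ten of the card's barriers. The estimate missed by 0.3 kcal/mol, too high; that is smaller than the card's mean error of 0.9 kcal/mol. Of the two breaking bonds the card counts, in each reaction, the shorter and the longer; at the saddle point, the card has the shorter breaking bond (C1-S9 here) between 2.16 Å and 2.30 Å in eight of ten reactions and estimates 2.24 Å; calculated: 2.26 Å; the card has the longer breaking bond (C3-S9 here) between 2.42 Å and 2.52 Å in eight of ten reactions and estimates 2.47 Å; calculated: 2.46 Å.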